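Student: How high is the barrier when `[H]/N=C/C/C=C/O` splits into `C=CN` and `C#CO`, and what does the transition state look like?

Tutor: Let me start with someone who had only the drawings to go on. The forecaster thought of a hydrogen shift around a ring of six atoms. The forecaster reasoned that the hydrogen to be moved sits on a vinylic carbon, so that its bond to carbon should be a strong one to give up. It reasoned that the carbon-carbon single bond in the middle of the chain would be an ordinary one, and that a new bond from nitrogen to hydrogen plus a triple bond made out of a double bond should be poor payment for the two bonds given up. The hydroxy group was expected to give no relief, and the imine nitrogen was thought to be a fair but unexceptional acceptor for the hydrogen. From all this the forecaster concluded that the climb would be a demanding one. It reasoned that the transition state should lie toward the product side, with the hydrogen stretched away from carbon and close to nitrogen.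

Now read the structures yourself in `[H]/[N:5]=[CH:4]/[CH2:2]/[CH:8]=[CH:9]/O>>[NH2:5][CH:4]=[CH2:2].O[C:9]#[CH:8]`. H9 starts on C9, the carbon that also carries the hydroxy group. N5-H9 forms, H9-C9 breaks and C2-C8 breaks. The atoms N5, C4, C2, C8, C9 and H9 make up the ring of six. Between C4 and C2 a double bond is drawn in the amine fragment, where C4-N5 has dropped to a single bond, and between C9 and C8 a triple bond in the other fragment.

What does the geometry at the top of the path look like? The calculation gives N5-H9 at 1.09 Å and H9-C9 at 1.73 Å and C2-C8 at 2.12 Å at the transition state. For a reference on the breaking side, it gives H9-C9 measuring 1.09 Å at the reactant end of the path and C2-C8 measuring 1.51 Å. On the forming side it gives N5-H9 measuring 1.02 Å at the product end of the path.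

Lengths are one way of following the bonds, and bond orders are another. A word on terms: by bond order is meant the Wiberg bond order in the IAO basis, by charge the IAO charge, at B3LYP-D3(BJ)/def2-SVP. On that scale, N5-H9 stands at 79% of its change in bond order at the transition state, and H9-C9 stands at 81% of its change in bond order. For the carbon-carbon bond, C2-C8 stands at 60% of its change in bond order. As an overall figure, the three forming and breaking bonds have made 74% of their change in bond order on average. As for the course of the path, the path runs in one stage.

Then the energy, which was your question. The convention comes before the value: what follows is electronic energy at ωB97M-V/def2-TZVP on geometries from B3LYP-D3(BJ)/def2-SVP in the gas phase wherever nothing else is named, with each barrier counted from the minimum at the reactant end of the path. The calculation gives a 78.2 kcal/mol barrier in electronic energy above the minimum at the reactant end of the path at ωB97M-V/def2-TZVP//B3LYP-D3(BJ)/def2-SVP in the gas phase. Between the two ends it gives a reaction energy of 46.3 kcal/mol in electronic energy between the minima at the two ends of the path at ωB97M-V/def2-TZVP//B3LYP-D3(BJ)/def2-SVP in the gas phase.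

That leaves the guesses, taken one at a time. On the height of the climb, the blind forecast of 58.0 kcal/mol for the barrier in electronic energy above the minimum at the reactant end of the path at ωB97M-V/def2-TZVP//B3LYP-D3(BJ)/def2-SVP in the gas phase came out 20.2 kcal/mol too low. On the place of the transition state along the path, the blind forecast that the transition state would be late holds: this is a late transition state. On the bond to nitrogen, the blind forecast of 1.25 Å for N5-H9 at the transition state came out 0.16 Å too long. On the bond to carbon, the forecast of 1.45 Å for H9-C9 came out 0.28 Å too short.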